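I start with what is drawn, and I read it atom by atom: `Fc1ccc([C:8]2=[CH:7][CH2:3]O[CH2:4]2)cc1>>Fc1ccc(-[c:8]2[cH:7][cH:3]o[cH:4]2)cc1.[H][H]`.

The ring comes before anything else. It has five atoms: C3, the ring oxygen, C4, C8 and C7. C3 and C4 are both methylene carbons, and each is bonded to the ring oxygen. H3 stands on C3. H4 stands on C4. C7 carries one hydrogen and C8 carries the fluorophenyl group, with the fluorine para to the bond to C8. C7 and C8 share the one double bond of the ring as drawn.

Now I compare the two ends of the ring. C4 is bonded to C8, which holds the fluorophenyl group. C3 is bonded to C7, which holds a hydrogen. That difference is the only one I can read between the two carbons that give up a hydrogen.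

On the right of the arrow I find two molecules. One is the ring, now drawn aromatic, with the fluorophenyl group still on C8. The other is dihydrogen, built from H3 and H4.

As drawn, from left to right, this step is a loss of dihydrogen from a five-membered ring (a 1,4-elimination across the ring).

I commit to the count. H3-C3 breaks. C4-H4 breaks. H3-H4 forms. That makes two bonds lost and one new bond. The ring bonds C3-C7, C8-C4 and C7-C8 take part as well.

Three things are open for me. How high is the climb? Where along the path does the transition state lie? Do H3-C3 and C4-H4 change together, or one after the other?

I fix the terms before I touch a number. What follows is electronic energy at B3LYP-D3(BJ)/def2-SVP in the gas phase wherever nothing else is named, with each barrier counted from the minimum at the reactant end of the path. Likewise, the bond orders are of Wiberg's kind, in the IAO basis and the charges are IAO charges.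

I look at H3, H4 and the two carbons that hold them. At 1% of the stretch of the path in which the bonds change the electronic energy at B3LYP-D3(BJ)/def2-SVP in the gas phase is 22.2 kcal/mol above the minimum at the reactant end of the path, with H3-H4 at 1.67 Å (bond order 0.04), H3-C3 at 1.17 Å (0.87), C4-H4 at 1.16 Å (0.87).

Next I go to the summit of the path and take its height. The climb comes out as a barrier of 51.5 kcal/mol in electronic energy above the minimum at the reactant end of the path at B3LYP-D3(BJ)/def2-SVP in the gas phase. Beside it stands a barrier of 54.2 kcal/mol in electronic energy above the minimum at the reactant end of the path at ωB97M-V/def2-TZVP//B3LYP-D3(BJ)/def2-SVP in the gas phase.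

Now the place of that summit. The transition state lies at 37% of the stretch of the path in which the bonds change. Judged by how far the bond changes have come, the transition state is central.

I want the same atoms in view at the summit. At 37% of the stretch of the path in which the bonds change the electronic energy at B3LYP-D3(BJ)/def2-SVP in the gas phase is 51.5 kcal/mol above the minimum at the reactant end of the path, with H3-H4 at 1.06 Å (bond order 0.42), H3-C3 at 1.52 Å (0.45), C4-H4 at 1.50 Å (0.47).

That leaves my question about the two bonds to carbon. Along the path H3-C3 and C4-H4 change together. H3-C3 reaches half of its change at 37% of the stretch of the path in which the bonds change, and C4-H4 reaches half of its change at 37% of that stretch. At the transition state, H3-C3 and C4-H4 are about equally far along.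

I turn to the new bond between the two hydrogens. H3-H4 reaches half of its change at 41% of the stretch of the path in which the bonds change.

One more question about the whole route: how many stages are there? The path runs in one stage.

I go past the summit and look at the same three bonds once more. At 98% of the stretch of the path in which the bonds change the electronic energy at B3LYP-D3(BJ)/def2-SVP in the gas phase is 24.4 kcal/mol above the minimum at the reactant end of the path, with H3-H4 at 0.77 Å (bond order 0.93), H3-C3 at 2.13 Å (0.04), C4-H4 at 2.10 Å (0.05).

At 98% of that stretch the path is not yet at its end: the energy there lies 11.6 kcal/mol above the minimum at the product end of the path. The step carries a reaction energy of 12.8 kcal/mol in electronic energy between the minima at the two ends of the path at B3LYP-D3(BJ)/def2-SVP in the gas phase.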